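The forecaster saw the structures, the bonds that change, the level, the medium and the question. It saw no number from the calculation. I start where it started, with the drawing: `CC(=O)Oc1cc[n:2]cc1.C[C:6]1(C(F)(F)F)[O:8][O:5]1>>CC(=O)Oc1cc[n+:2]([O-:8])cc1.C[C:6](C(F)(F)F)=[O:5]`. The step drawn here, read from left to right, is an oxidation of a pyridine at nitrogen to its N-oxide by a dioxirane. Partner A is `CC(=O)Oc1cc[n:2]cc1`, which bears N2, and partner B is `C[C:6]1(C(F)(F)F)[O:8][O:5]1`, which bears O5, C6 and O8.

I read the drawing first. Partner B is a three-membered ring of C6, O5 and O8. C6 carries a methyl group and a trifluoromethyl group. Partner A is a six-membered ring with N2 in it. The ester oxygen is bonded to the ring carbon opposite N2. Now I list what must change. N2-O8 forms. O8-O5 breaks. O8-C6 breaks. O5 stays on C6, and O5-C6 rises to a double bond. The three-membered ring is gone at the end. O8 finishes on N2, with a formal negative charge on O8 and a formal positive charge on N2. Partner B leaves as a ketone.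

Now I take the forecaster's reasoning one step at a time. The forecaster reasoned that the lone pair of N2 would attack O8 along the axis of the O8-O5 bond. The forecaster judged the oxygen-oxygen bond to be intrinsically weak. The forecaster argued that the trifluoromethyl group would make the ring oxygens more electrophilic. The forecaster thought the ester group would slightly reduce the nucleophilicity of N2, and that the ring would remain a good nucleophile. The barrier from the complex should be low. The forecaster expected an early transition state from the weak bond and the strong nucleophile. N2-O8 should still be long at that point. O8-O5 should be stretched only moderately from its starting value.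

I turn to the saddle point itself. It has a single imaginary frequency of 340i cm-1. The path runs in one stage.

I take the new bond. Its end point is N2-O8 measuring 1.28 Å at the product end of the path. At the saddle point the optimised structure has N2-O8 measuring 1.81 Å at the transition state. The forecast of 2.02 Å for N2-O8 turned out 0.21 Å too long.

Next comes the bond that breaks between the two oxygens. It begins as O8-O5 measuring 1.50 Å at the reactant end of the path. At the saddle point I find O8-O5 measuring 1.92 Å at the transition state. The forecast of 1.85 Å for O8-O5 turned out 0.07 Å too short, which counts as a hit.

I also want the carbon-oxygen bond that O8 must give up. It runs from O8-C6 measuring 1.37 Å at the reactant end of the path to O8-C6 measuring 1.43 Å at the transition state.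

What does the climb cost? I need the convention for energies now. The setting, unless another is named: electronic energy, ωB97M-V/def2-TZVP//B3LYP-D3(BJ)/def2-SVP, the gas phase, with a barrier measured from the complex of the two partners. I begin with the price of bending each partner into its saddle geometry: the electronic distortion energy of partner A at B3LYP-D3(BJ)/def2-SVP in the gas phase, 1.8 kcal/mol, is smaller than that of partner B, 29.2 kcal/mol. Against that I set an electronic interaction energy of -29.9 kcal/mol between the two distorted partners at the transition state at B3LYP-D3(BJ)/def2-SVP in the gas phase. For the whole step I write down a reaction energy that comes to -32.0 kcal/mol in electronic energy between the minima at the two ends of the path at ωB97M-V/def2-TZVP//B3LYP-D3(BJ)/def2-SVP in the gas phase. Now the climb itself. In the calculation, the barrier in electronic energy above the complex of the two partners in the gas phase, always with the saddle point and the minima on both sides as optimised at B3LYP-D3(BJ)/def2-SVP, comes to 9.2 kcal/mol at B3LYP-D3(BJ)/def2-SVP, 22.5 kcal/mol at M06-2X/6-31G(d), 13.4 kcal/mol at ωB97X-D/6-311+G(d,p), 16.4 kcal/mol at ωB97X-D/def2-TZVP and 18.2 kcal/mol at ωB97M-V/def2-TZVP. The blind forecast of 11.0 kcal/mol for the barrier in electronic energy above the complex of the two partners at ωB97M-V/def2-TZVP//B3LYP-D3(BJ)/def2-SVP in the gas phase turned out 7.2 kcal/mol too low.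

One question is left. How far along is the saddle point? I begin with the frontier orbitals. The gap from the HOMO of partner B to the LUMO of partner A at B3LYP-D3(BJ)/def2-SVP, 7.1 eV, is larger than the gap from the HOMO of partner A to the LUMO of partner B at B3LYP-D3(BJ)/def2-SVP, 5.6 eV. Then I fix what my charges and bond orders mean: charges are IAO charges and bond orders are Wiberg bond orders in the IAO basis, at B3LYP-D3(BJ)/def2-SVP. Charge passes between the partners: partner A has given up 0.48 e of charge at the transition state, and partner B has taken up 0.48 e of charge at the transition state. For the nitrogen I write down N2 with a charge of -0.30 e at the reactant end of the path, then N2 with a charge of -0.03 e at the transition state. For the oxygen that stays on carbon I write down O5 with a charge of -0.23 e at the reactant end of the path, then O5 with a charge of -0.47 e at the transition state.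

Now the bonds. At the saddle point I have N2-O8 with a bond order of 0.48, O8-O5 with a bond order of 0.46 and O8-C6 with a bond order of 0.85. I turn those into progress, bond by bond. For the new bond, N2-O8 has made 39% of its change in bond order. For the bond between the oxygens, O8-O5 has made 53% of its change in bond order. For the carbon-oxygen bond, O8-C6 has made 11% of its change in bond order. Across the set, on average the three forming and breaking bonds stand at 34% of their change in bond order. The blind forecast that the transition state would be early holds: the transition state is early.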